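Which bonds change in this step, and what does its barrier tell me about a further step of the same class?

Start from the drawing and the groups on its reacting atoms: `N#C[C:10]1=[C:8](C#N)[C@H:2]2[CH2:9][CH2:4][C@@H:3]1[CH:11]=[C:1]2c1ccccc1F>>N#C[c:10]1[c:8](C#N)[cH:2][c:1](-c2ccccc2F)[cH:11][cH:3]1.[CH2:9]=[CH2:4]`. As drawn, from left to right, this step is a retro-Diels-Alder loss of an alkene from a bicyclooctadiene to an arene. The reactant has two bridgehead carbons, C2 and C3, and each carries one hydrogen. Three bridges join them. One runs through C8 and C10, which share a double bond and carry one cyano group each, with C8 bonded to C2 and C10 bonded to C3. Another runs through C1 and C11, which also share a double bond. C1 is bonded to C2 and bears an ortho-fluorophenyl group, while C11 is bonded to C3 and bears a hydrogen. The remaining bridge consists of two methylene carbons, with C9 on C2 and C4 on C3.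

Two bonds break: C2-C9 and C3-C4. The two methylene carbons leave as ethene, and C4-C9 rises to a double bond. C2, C8, C10, C3, C11 and C1 form a six-membered ring in the reactant, and this ring becomes the arene. C2-C8, C2-C1, C10-C3 and C3-C11, all drawn as single bonds in the reactant, become ring bonds of the arene, as do C8-C10 and C11-C1. In the arene, the ortho-fluorophenyl group on C1 stands para to the cyano group on C10 and meta to the one on C8.

A barrier is counted from the reactant at its lowest located minimum; nothing was optimised in a solvent model: the gas-phase geometries are kept, and the energy in such a model is computed on them as they are; the level is B3LYP-D3(BJ)/def2-SVP throughout, and the kind of energy is electronic. For this step a barrier of 31.6 kcal/mol in the gas phase stands beside one of 31.0 kcal/mol in a conductor-like polarizable continuum model of toluene: a change of -0.6 kcal/mol. Across the 158 steps counted in this class, the median shift of the barrier is -0.4 kcal/mol; eight of ten lie between -0.6 kcal/mol and -0.1 kcal/mol; this step, itself counted, lies at the lower edge of that span. For a further step that belongs to this class, the class's rule gives that step's barrier in the conductor-like model of toluene as the one in the gas phase less 0.4 kcal/mol, the margin being 0.3 kcal/mol (so far does the span reach from its median); such a margin leaves the continuum model's own error aside; more than half of the median shift is margin here (0.3 kcal/mol of 0.4 kcal/mol): the direction carries to a further step, the size much less so. On the present step 31.6 kcal/mol less 0.4 kcal/mol comes out at 31.2 kcal/mol, while the conductor-like model of toluene gives 31.0 kcal/mol, and that leaves 0.2 kcal/mol, inside the margin; had nothing been taken off, 0.6 kcal/mol would lie between the two.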